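Notes to self on one step. What the forecaster had: the structures, the bonds that change, the level and the medium. What it lacked: every number of the calculation, so no energy, no distance and no bond order.

The step as drawn, with labels on the reacting atoms: `COC(=O)[C:6]1=[CH:5][C@@H:10]2[C:4](=O)[O:9][C@H:1]1[CH:3]=[C:8]2c1ncco1>>COC(=O)[c:6]1[cH:5][cH:10][c:8](-c2ncco2)[cH:3][cH:1]1.O=[C:4]=[O:9]`.

The step drawn here, read from left to right, is a retro-Diels-Alder loss of carbon dioxide from the bicyclic adduct of a 2-pyrone and an alkyne.

Reading the left side slowly. Six carbons form a ring, in the order C6, C5, C10, C8, C3, C1 and back to C6. Two double bonds are drawn in it, C5-C6 and C8-C3. C6 bears the ester group and C8 bears the oxazolyl group. C5 and C3 each carry one hydrogen. C10 and C1 are the bridgeheads, and each of them also carries one hydrogen. A bridge of two atoms spans them: C10 is bonded to the carbonyl carbon C4, C4 is bonded to the oxygen O9, and O9 is bonded to C1. That bridge and the ring carbons between the bridgeheads make up the lactone.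

On the right side, C4 and O9 have left as carbon dioxide, and the six carbons stand as a benzene ring. The ester and oxazolyl groups stand unaltered on both sides, on the same two carbons. Two bonds break, C10-C4 and C1-O9, and nothing new is drawn between the two fragments.

Now the forecast. The forecaster reasoned that both bonds would break together as the bridge left. It argued that the new benzene ring and the very stable carbon dioxide would make the step strongly exothermic. It concluded that the transition state should sit early, with both breaking bonds only moderately stretched.

The two bonds were expected to differ. The forecaster thought a carbon-oxygen bond weaker and more polarizable than a carbon-carbon bond, but as a general rule that is mistaken: a carbon-oxygen single bond is more polar, yet on average no weaker. It argued that positive character developing at C1 would be stabilized by the neighbouring alkene at C3 and C8 and by the heteroaryl group. Negative character developing at C10 should be accommodated by the alkene at C5 and C6 with its ester group. C1-O9 should therefore end up stretched a little more than C10-C4 at the transition state. For the height of the climb, the forecaster judged that the strong exothermicity and the early transition state would keep the barrier facile but not spontaneous.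

Now the calculation. The path runs in one stage.

Take the bond from C10 to the carbonyl carbon, which starts from a C10-C4 distance of 1.56 Å at the reactant end of the path and reaches a C10-C4 distance of 1.75 Å at the transition state. The forecast of 2.05 Å for C10-C4 came out 0.30 Å too long.

The bond from C1 to O9 runs from a C1-O9 distance of 1.47 Å at the reactant end of the path to a C1-O9 distance of 1.91 Å at the transition state. The forecast of 2.15 Å for C1-O9 came out 0.24 Å too long.

How far have the two bonds come at the saddle point? By bond order is meant the Wiberg bond order in the IAO basis, by charge the IAO charge, at B3LYP-D3(BJ)/def2-SVP. The bond order of C10-C4 at the transition state, 0.64, is larger than that of C1-O9, 0.46. C10-C4 has made 28% of its change in bond order at the transition state, and C1-O9 has made 49% of its change in bond order. Put as one statement, at the transition state, C1-O9 is further along than C10-C4. The two breaking bonds also come with a synchronicity of 0.73 at the transition state. The two breaking bonds have made 38% of their change in bond order on average at the transition state. The blind forecast that the transition state would be early holds: the transition state is early.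

Then the bonds that stay in place. Around the ring, three of the bonds drawn single show a bond order of 1.12 for C10-C5 at the transition state, a bond order of 1.07 for C10-C8 and a bond order of 1.13 for C6-C1, and the fourth shows a bond order of 1.18 for C1-C3. The two bonds drawn double show a bond order of 1.63 for C5-C6 and a bond order of 1.60 for C8-C3. In the departing bridge, the bond between C4 and O9, drawn single in the reactant and double in carbon dioxide, shows a bond order of 1.40 for O9-C4.

Last come the energies. Unless something else is named, an energy here is an electronic energy at B3LYP-D3(BJ)/def2-TZVP on geometries from B3LYP-D3(BJ)/def2-SVP in the gas phase, and a barrier is counted from the minimum at the reactant end of the path. For the reaction as a whole the calculation gives a reaction energy of -56.9 kcal/mol in electronic energy between the minima at the two ends of the path at B3LYP-D3(BJ)/def2-TZVP//B3LYP-D3(BJ)/def2-SVP in the gas phase. The climb to the saddle point is a barrier in electronic energy above the minimum at the reactant end of the path at B3LYP-D3(BJ)/def2-TZVP//B3LYP-D3(BJ)/def2-SVP in the gas phase that comes to 11.9 kcal/mol. The blind forecast of 24.0 kcal/mol for the barrier in electronic energy above the minimum at the reactant end of the path at B3LYP-D3(BJ)/def2-TZVP//B3LYP-D3(BJ)/def2-SVP in the gas phase came out 12.1 kcal/mol too high. With the geometries unchanged, a better level, ωB97M-V/def2-TZVP, gives this step a barrier of 18.5 kcal/mol and a reaction energy of -48.7 kcal/mol.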